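Which bonds have to be made and broken in `O=[C:7]=[CH2:9].O=[C:2]=[CH:3]Cl>>O=[C:7]1[CH2:9][C:2](=O)[C@@H:3]1Cl`, and what barrier does this step carry?

The step drawn here, read from left to right, is a [2+2] cycloaddition of two ketenes to a cyclobutane-1,3-dione.

C9-C2 forms between the methylene end of the parent ketene and the carbonyl carbon of the chlorinated ketene. C7-C3 forms between the carbonyl carbon of the parent ketene and the chlorine-bearing end of its partner. Of the cumulated double bonds, C9-C7 drops to a single bond and C3-C2 drops to a single bond. The parent ketene `[CH2:9]=[C:7]=O` has two hydrogens on C9. The chlorinated ketene `O=[C:2]=[CH:3]Cl` has one hydrogen and one chlorine on C3. The product `O=[C:7]1[CH2:9][C:2](=O)[CH:3]1Cl` is a four-membered ring whose two ketone carbons, C7 and C2, are linked through C9 on one side and C3 on the other, and C3, despite its stereo mark in the reaction drawing, is not a stereocentre, as its ring branches are identical.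

The barriers told here are electronic energies, all at B3LYP-D3(BJ)/def2-SVP; each barrier stands above the separated molecules; no structure was relaxed in a solvent model: each such model acts on the gas-phase geometries as they are. This step has a barrier of 10.2 kcal/mol in the gas phase and one of 7.5 kcal/mol in a conductor-like polarizable continuum model of toluene, and the shift is -2.7 kcal/mol. Among the steps counted for the class, 51 in all, a median shift of -2.5 kcal/mol is found, and a span of -3.5 kcal/mol to -1.7 kcal/mol for eight of ten; this step, itself not counted, lies within that span. Where a further step of this class comes in, take 2.5 kcal/mol off the value in the gas phase, and the result estimates that step's barrier in the conductor-like model of toluene, in most cases within 1.0 kcal/mol, the farthest that the span runs from its median; such a margin leaves the continuum model's own error aside. Taking this step as the case, 10.2 kcal/mol less 2.5 kcal/mol is 7.7 kcal/mol, beside 7.5 kcal/mol computed in the conductor-like model of toluene, and that leaves 0.2 kcal/mol, inside the margin; had nothing been taken off, 2.7 kcal/mol would lie between the two.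

How often such an estimate holds was counted on some computed cases of the class; for further cases it may hold less often.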